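Faced with `N1(C[C@H]2[CH:6]=[C:3]([O:4][CH2:1][CH:7]=[CH2:2])c3ncccc3CC2)CCC(CC1)c1ccccc1C>>C(N1CCC(CC1)c1ccccc1C)[C@H]1[C@H:6]([CH2:2][CH:7]=[CH2:1])[C:3](c2ncccc2CC1)=[O:4]`, the forecaster pictured one concerted pericyclic shift of bonds. This is the Claisen rearrangement of an allyl enol ether.

The reactant holds a seven-membered ring fused to a pyridine ring. O4 joins C3 to the allyl group through C1, C7 and C2 carry the terminal double bond of that group, and C3 carries a double bond to C6. As drawn, C1-O4 breaks and C2-C6 forms. C3-C6 falls to a single bond and O4-C3 becomes a double bond, which gives the ketone of the product. In the allyl part, C2-C7 drops to a single bond and C7-C1 turns into a double bond.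

The forecaster reasoned from the barrier of the unsubstituted parent system. It expected the pyridyl ring on C3 to lower the barrier by stabilising the polarised fragment that develops. It also expected conjugation of that ring with the product ketone to help. The carbocycle should ease slightly as C6 becomes tetrahedral. The forecaster judged that the aminomethyl substituent next to C6 would oppose the approach of C2. It concluded that the barrier should sit slightly below the parent value.

On the geometry, the forecaster expected an asynchronous transition state, with C1-O4 breaking ahead of C2-C6 forming. It reasoned that the ring on C3 should give the structure a little more dissociative character. The forecaster also argued that the substituent near C6 should keep C2-C6 long.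

OrbMol v2 (a neural network potential) yielded both geometries and energies. For the numbers that come next, barriers count from the starting minimum, as gas-phase electronic energy.

The step comes out with a barrier of 30.7 kcal/mol. The blind forecast of 27.0 kcal/mol for the barrier lies 3.7 kcal/mol under the calculated value. The step as drawn has a reaction energy of -19.0 kcal/mol between the path's two minima. The barrier rests on a single starting conformer.

Now the bonds themselves. GFN2-xTB yielded the bond orders, of Wiberg's kind. The two bonds drawn as changing most plainly carry a bond order of 0.50 for C1-O4 at the saddle and a bond order of 0.37 for C2-C6. In the enol part, the calculation finds a bond order of 1.40 for C3-C6 and a bond order of 1.34 for O4-C3. The allyl part shows a bond order of 1.52 for C2-C7 and a bond order of 1.35 for C7-C1.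

A ruler on the breaking bond comes next: the reactant has C1-O4 measuring 1.43 Å at the path's reactant end, and the optimised transition state has C1-O4 of length 1.83 Å at the saddle. The guess of 2.00 Å for C1-O4 is 0.17 Å longer than the calculated value. For the new bond, the computed structures have a C2-C6 length of 1.54 Å at the end of the path and a C2-C6 distance of 2.15 Å in the transition structure. The guess of 2.35 Å for C2-C6 is 0.20 Å longer than the calculated value. The potential imitates ωB97M-V/def2-TZVPD. One shift fitted to DFT on related steps lowered the energy of the saddle point by three tenths of a kcal/mol.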